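How high is the saddle point on the way through `CC(C)(C)[C@H:6]1[CH2:1][C:4](C(F)(F)F)=[N:2]1>>CC(C)(C)/[CH:6]=[N:2]/[C:4](C(F)(F)F)=[CH2:1]`, and how far apart are the two carbons of the breaking bond when it is reached?

The step drawn here, read from left to right, is a four-electron ring opening of a 1-azetine.

The structures show what has to change. The reactant ring holds four atoms: C1, C4, N2 and C6. C1 is a methylene carbon with two hydrogens. C4 bears the trifluoromethyl group and is double-bonded to N2, which carries no substituent. C6 bears one hydrogen and the tert-butyl group, and it is a stereocentre as drawn. One bond breaks, C1-C6, and no connection between atoms is made. The product is an open chain of the same four atoms, in the sequence C1, C4, N2, C6. In that chain, C1-C4 rises to a double bond, N2-C6 rises to a double bond, and C4-N2 drops to a single bond. Both substituted carbons therefore stand on reacting bonds, and each group stays on its own carbon.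

Several questions are open. How long is the breaking bond at the saddle point? How much of its bonding is gone? Have the three bonds of the chain moved as well? Does charge gather at either end of the breaking bond?

For the geometry, the optimised structures have C1-C6 at 1.56 Å at the reactant end of the path and C1-C6 at 2.11 Å at the transition state. Bond orders are Wiberg bond orders in the IAO basis and charges are IAO charges, at B3LYP-D3(BJ)/def2-SVP. The breaking bond carries a C1-C6 bond order of 0.57 at the transition state, and C1-C6 has covered 44% of the way to its product bond order. Along the chain, the transition state shows a C1-C4 bond order of 1.32, an N2-C6 bond order of 1.31 and a C4-N2 bond order of 1.56.

Now the two ends of the breaking bond. One end has -0.30 e on C1 at the reactant end of the path and -0.35 e on C1 at the transition state. The other end has 0.02 e on C6 at the reactant end of the path and 0.07 e on C6 at the transition state.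

Where between reactant and product does this structure lie? The transition state is central. Is there any stopping point along the way? In the calculation, the path runs in one stage.

The height of the climb and the end of the step remain. The level is M06-2X/def2-TZVP//B3LYP-D3(BJ)/def2-SVP in the gas phase and the energies are given in electronic energy, unless something else is named; a barrier is counted from the minimum at the reactant end of the path. The step has a barrier in electronic energy above the minimum at the reactant end of the path at M06-2X/def2-TZVP//B3LYP-D3(BJ)/def2-SVP in the gas phase that comes to 33.4 kcal/mol. The open chain closes the step with a reaction energy in electronic energy between the minima at the two ends of the path at M06-2X/def2-TZVP//B3LYP-D3(BJ)/def2-SVP in the gas phase that comes to -7.4 kcal/mol.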